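How much does this aryl radical have to pay to close its ring? I write the step down: `O1c2c(OC(=O)c3c(cc(O)c(c31)C=O)C)c(c(c(OC[CH:1]=[CH2:8])[c:7]2)CC=C(C)C)C>>CC(=CCc1c2OC[C@H:1]([c:7]2c2c(c1C)OC(c1c(cc(O)c(c1O2)C=O)C)=O)[CH2:8])C`.

The reaction is a five-membered ring closure by an aryl radical on an allyl group.

I read the drawing. C7 is the aromatic carbon with the open valence. One neighbour of C7 bears the ether oxygen of the allyl group. The other neighbour bears the oxygen that bridges to the second benzene ring. Beyond the ether carbon stands a prenyl group, and the drawing leaves it unchanged. Then I trace the chain: oxygen, methylene, C1, C8. C1 and C8 share a double bond in the reactant. One bond forms, C1-C7. No bond breaks as drawn. C8-C1 drops to a single bond. In the product the new ring holds five atoms, and the ether oxygen is one of them. The radical centre is on C8, a methylene outside that ring.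

Two questions now. How far apart are C1 and C7 in the transition structure? How much has C8-C1 stretched there? I settle the geometry and leave the energy for later.

The computed structure shows C1-C7 of length 2.32 Å in the transition structure, beside a C8-C1 separation of 1.35 Å at the transition state. To compare, I take a C8-C1 distance of 1.32 Å at the path's start. The new ring shows a C1-C7 length of 1.51 Å at the end of the path, with C8-C1 measuring 1.48 Å at the path's product end.

Now the energies: counting starts at the starting minimum, with gas-phase free energy (low modes after Grimme, 298 K, 1 atm). Behind both geometries and energies stands a neural network potential named OrbMol v2.

How high is the climb? The computation shows a 2.3 kcal/mol barrier. And where does the step stop? I write down a reaction energy of -34.7 kcal/mol from the first minimum to the last. The path was followed from a single initial conformer. The potential aims to copy ωB97M-V in def2-TZVPD.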